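`CN(C)[c:6]1nc[cH:4][n:5][n:9]1.c1coc(C[C:8]#[CH:3])n1`

On the left of this drawing a dimethylamino group sits on C6 of the ring, while C4 carries one hydrogen: `CN(C)[c:6]1nc[cH:4][n:5][n:9]1.c1coc(C[C:8]#[CH:3])n1>>CN(C)[c:6]1nc[cH:4][c:8](Cc2ncco2)[cH:3]1.[N:5]#[N:9]`. Partner A is `CN(C)[c:6]1nc[cH:4][n:5][n:9]1`, which bears C4, N5, C6 and N9, and partner B is `[CH:3]#[C:8]Cc1ncco1`, which bears C3 and C8. C6 is bonded to N9, N9 to N5, and N5 to C4. On the alkyne, C3 is the open end with one hydrogen, and C8 carries a methylene linked to an oxazole ring. C6-C3 and C4-C8 form, C6-N9 and N5-C4 break, and N9 and N5 leave as dinitrogen. Each new bond joins unlike ends: the amino-bearing carbon meets the open alkyne end, and a ring carbon with one hydrogen meets the carbon that carries the methylene.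

That leaves plenty to ask. Does one new bond get ahead of the other? Do the ring bonds to nitrogen start to give way while the new bonds are still long? Which partner hands electrons to the other, and what does it cost to bend each one into shape? How high is the climb, and where does the step end?

The step drawn here, read from left to right, is a Diels-Alder reaction of a triazine or pyridazine with an alkyne in which dinitrogen leaves in the same kinetic step. From the saddle point the path followed at this level leads down to the aromatic ring and dinitrogen and passes the bicyclic adduct's geometry without stopping at a minimum.

The saddle point of this step carries a single imaginary frequency of 565i cm-1, and its geometry shows lengths of 2.22 Å for C6-C3 and 2.02 Å for C4-C8 and 1.40 Å for C6-N9 and 1.39 Å for N5-C4 at the transition state. For scale, the ring starts with C6-N9 at 1.36 Å at the reactant end of the path and N5-C4 at 1.33 Å. The new bonds end with C6-C3 at 1.42 Å at the product end of the path and C4-C8 at 1.40 Å.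

How far has each bond come in its bonding? Here the bond orders are of Wiberg's kind, in the IAO basis and the charges are IAO charges, at B3LYP-D3(BJ)/def2-SVP. Of the new bonds, C6-C3 has covered 24% of the way to its product bond order at the transition state, and C4-C8 has covered 31% of the way to its product bond order. Of the bonds that break, C6-N9 has covered 13% of the way to its product bond order, and N5-C4 has covered 18% of the way to its product bond order. The four forming and breaking bonds have made 21% of their change in bond order on average, and the transition state is early. On the sequence, along the path C6-C3 changes before C6-N9, and along the path C4-C8 changes before N5-C4. For the two breaking bonds, along the path N5-C4 and C6-N9 change together. The path runs in two stages through a single transition state, with no minimum between them.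

Turning to the electrons, the gap from the HOMO of partner A to the LUMO of partner B at B3LYP-D3(BJ)/def2-SVP, 5.7 eV, is larger than the gap from the HOMO of partner B to the LUMO of partner A at B3LYP-D3(BJ)/def2-SVP, 5.2 eV.

Now the energies. The setting, unless another is named: electronic energy, ωB97M-V/def2-TZVP//B3LYP-D3(BJ)/def2-SVP, the gas phase; a barrier is measured from the separated molecules. Bending the partners into shape comes at a price: the electronic distortion energy of partner B at B3LYP-D3(BJ)/def2-SVP in the gas phase, 17.7 kcal/mol, is smaller than that of partner A, 22.4 kcal/mol. For the whole climb, the calculation gives a barrier above the separated molecules, in electronic energy at ωB97M-V/def2-TZVP//B3LYP-D3(BJ)/def2-SVP in the gas phase that comes to 25.1 kcal/mol. The step ends in `CN(C)c1cc(Cc2ncco2)ccn1` and `N#N`, with a reaction energy between the separate, relaxed molecules of the two sides, in electronic energy at ωB97M-V/def2-TZVP//B3LYP-D3(BJ)/def2-SVP in the gas phase that comes to -98.1 kcal/mol.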